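In `s1cc(/C(=N/O[C@H](c2n([c:6]c(OC[CH:8]=[CH2:4])c(c2)=O)O)C(C)C)C(N[C@@H]2C(=O)N([C@H]2C#C)S(=O)(=O)O)=O)nc1N>>O=C(N[C@H]1[C@@H](N(S(=O)(O)=O)C1=O)C#C)/C(=N\O[C@@H](C(C)C)c1cc(c2OC[CH:8][CH2:4][c:6]2n1O)=O)c1nc(N)sc1`, one bond has to be made, C4-C6, and no bond is drawn as breaking. The C8-C4 double bond of the allyl group falls to a single bond. In kind, the step is an attack of an aryl radical on an allyl group that closes a six-membered ring. In the reactant, C6 is a ring carbon with neither hydrogen nor substituent; its neighbours are the ring nitrogen, which bears a hydroxy group, and the ring carbon that bears the allyloxy oxygen. C4 is the terminal methylene carbon of the allyl group, and C8, the inner alkene carbon, is bonded to the methylene carbon next to oxygen. In the product, C4 is bonded to both C6 and C8, and C8 is drawn as the radical centre. The four-membered lactam, the oxime ether and the aminothiazole ring appear unchanged on both sides. Two questions arise from these drawings. How close are C4 and C6 in the transition state, and what is the C8-C4 distance there? The computed saddle point shows C4-C6 measuring 2.40 Å at the saddle and a C8-C4 distance of 1.34 Å at the saddle. The reactant shows C8-C4 at 1.33 Å at the reactant end of the path. The product shows C8-C4 of length 1.48 Å at the end of the path and a C4-C6 distance of 1.50 Å at the end of the path. What is the barrier, and where does the step finish? The scale is gas-phase electronic energy, from the reactant-side minimum. The source of energies and geometries is OrbMol v2, a neural network potential. The calculation gives the step a 4.1 kcal/mol barrier. The step also carries a reaction energy of -40.3 kcal/mol between the minima at either end. The barrier comes from a single starting conformer. The potential imitates ωB97M-V in def2-TZVPD.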